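The ethyl member: `CC[N:7]1[CH2:3][CH2:8][C:1]1=O>>CC[N:7]=[C:1]=O.[CH2:3]=[CH2:8]`. The (trimethylsilyl)methyl member: `C[Si](C)(C)C[N:7]1[CH2:3][CH2:8][C:1]1=O>>C[Si](C)(C)C[N:7]=[C:1]=O.[CH2:3]=[CH2:8]`. The two reactions drawn here belong to one class: read from left to right, each is a [2+2] cycloreversion of a beta-lactam to an alkene and an isocyanate.

The single change between the two structures is the group on N7: the ethyl member carries an ethyl group there, the (trimethylsilyl)methyl member a (trimethylsilyl)methyl group. Each reactant is a beta-lactam, a four-membered ring of one nitrogen and three carbons. Going round the ring, N7 is bonded to C3, C3 to C8, C8 to C1, and C1 back to N7; C1 bears the carbonyl oxygen. In both reactions two ring bonds break, C8-C1 and C3-N7, and the two that remain, C8-C3 and N7-C1, each rise to a double bond. The varied group sits directly on N7, a reacting atom, joined to it through a methylene carbon whose bond to N7 stays intact. In the (trimethylsilyl)methyl member this methylene carbon bears a silicon atom with three methyl groups; in the ethyl member it bears one methyl group. The products are ethene, made of C3 and C8, and an isocyanate that keeps N7, C1, the oxygen and the varied group: ethyl isocyanate from the ethyl member, (trimethylsilyl)methyl isocyanate from the (trimethylsilyl)methyl member.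

Both members' barriers are counted from the reactant at its lowest located minimum; the energies in both media rest on the geometries optimised in the gas phase; electronic energy and the level B3LYP-D3(BJ)/def2-SVP apply to every barrier here; gaps of 1.0 kcal/mol or less are left uncalled. In the gas phase the calculation gives 58.6 kcal/mol for the ethyl member and 60.9 kcal/mol for the (trimethylsilyl)methyl member; the ethyl member's is the lower by 2.3 kcal/mol. In a conductor-like polarizable continuum model of toluene one finds a barrier of 59.4 kcal/mol for the ethyl member and of 61.1 kcal/mol for the (trimethylsilyl)methyl member: the two lie 1.7 kcal/mol apart, and the ethyl member has the lower barrier. Going from the gas phase to the conductor-like model of toluene, the barrier of the ethyl member moves by +0.8 kcal/mol, that of the (trimethylsilyl)methyl member by +0.2 kcal/mol; taken as the (trimethylsilyl)methyl member's barrier less the ethyl member's, the gap is +2.3 kcal/mol in the gas phase and +1.7 kcal/mol in the conductor-like model of toluene, a move of 0.6 kcal/mol. Over 41 counted pairs, made of 32 reactions of this class, a single barrier moves by a median of 0.4 kcal/mol, the gap of a pair by a median of 0.5 kcal/mol, signs left aside; eight of ten gaps stay within 0.7 kcal/mol; 12 of the pairs have a gap that is called in the gas phase: in the conductor-like model of toluene the order is kept in 12 of these, turned round in none and too close to call in none; the class's count takes in this pair too. When a further pair of the class is taken up, what the gap is in the gas phase serves as the estimate in the conductor-like model of toluene, and eight of ten stay within 0.7 kcal/mol of that; a single barrier moves no further here than a gap: 0.4 kcal/mol in the median against 0.5 kcal/mol; these numbers are on the change of medium alone, not on how true the continuum model is. The gap of this pair moves by 0.6 kcal/mol, which lies within the 0.7 kcal/mol that covers eight cases of ten; the pair's order holds: the ethyl member has the lower barrier in the gas phase and in the conductor-like model of toluene.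

How often such an estimate holds was counted on some computed cases of the class; for further cases it may hold less often.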